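`C1COC([c:11]2[c:2]([O:3][CH2:5][CH:7]=[CH2:12])[cH:6][cH:9][cH:10][cH:4]2)O1`

The six-membered ring of the reactant is made up of C11, C2, C6, C9, C10 and C4, and it carries two neighbouring substituents. Ring carbon C2 bears O3, and O3 holds an allyl chain that runs through C5 and C7 to the terminal carbon C12, with the double bond between C7 and C12. Next to C2 stands C11, which bears the five-membered dioxolane acetal ring, so the ring position that C12 must reach holds a substituent and no hydrogen. The remaining ring carbons, C4, C6, C9 and C10, each carry a hydrogen. The reaction as drawn is `C1COC([c:11]2[c:2]([O:3][CH2:5][CH:7]=[CH2:12])[cH:6][cH:9][cH:10][cH:4]2)O1>>C1COC([C@:11]2([CH2:12][CH:7]=[CH2:5])[C:2](=[O:3])[CH:6]=[CH:9][CH:10]=[CH:4]2)O1`. The step drawn here, read from left to right, is a Claisen-type [3,3]-sigmatropic rearrangement of an allyl vinyl or allyl aryl ether, sulfide or amine.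

In the same step C11-C12 forms and O3-C5 breaks. C2-O3 rises to a double bond, C5-C7 rises to a double bond and C7-C12 drops to a single bond. Around the ring, C6-C9 and C10-C4 rise to double bonds. C11 ends up as a quaternary carbon holding both the acetal and the allyl chain, next to a ring ketone.

From these structures the forecaster expected the acetal group on C11 to raise the barrier somewhat. The forecaster reasoned that the transition state would be late, because the ring would give up its stabilisation on the way to a dienone. It reasoned that O3-C5 would change earlier, because carbonyl character developing at C2 should favour cleavage of that bond. The forecaster concluded that a single transition state with no intermediate would carry the path in one stage.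

The path can now be followed. Unless something else is named, an energy here is an electronic energy at B3LYP-D3(BJ)/def2-SVP in the gas phase and a barrier is counted from the minimum at the reactant end of the path. Bond orders are Wiberg bond orders in the IAO basis. The two bonds to look at are O3-C5 and C11-C12. At 24% of the stretch of the path in which the bonds change, the electronic energy at B3LYP-D3(BJ)/def2-SVP in the gas phase is 24.5 kcal/mol above the minimum at the reactant end of the path, with C11-C12 at 2.48 Å (bond order 0.11), O3-C5 at 1.80 Å (0.64).

Where does the transition state lie? The transition state comes at 51% of the stretch of the path in which the bonds change. The blind forecast that the transition state would be late does not hold: the two forming and breaking bonds have made 53% of their change in bond order at the transition state, on average: by that measure (under 40% early, over 60% late) it is central; where it lies on the way, in per cent of the stretch, is another measure.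

How high is the transition state? The calculation gives a 37.0 kcal/mol barrier at ωB97M-V/def2-TZVP//B3LYP-D3(BJ)/def2-SVP in the gas phase, in electronic energy, above the minimum at the reactant end of the path. Beside it stands a 31.4 kcal/mol barrier at B3LYP-D3(BJ)/def2-SVP in the gas phase, in electronic energy, above the minimum at the reactant end of the path. The blind forecast of 34.0 kcal/mol for the barrier in electronic energy above the minimum at the reactant end of the path at B3LYP-D3(BJ)/def2-SVP in the gas phase proved 2.6 kcal/mol too high.

Do the two bonds change together or one after the other? The blind forecast that O3-C5 would change before C11-C12 along the path holds: along the path C11-C12 lags behind O3-C5. O3-C5 is half changed at 37% of the stretch of the path in which the bonds change, and C11-C12 is half changed at 61% of that stretch. At the transition state, O3-C5 is further along than C11-C12 at the transition state.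

Now the eye returns to C11-C12 and O3-C5. At 74% of the stretch of the path in which the bonds change, the electronic energy at B3LYP-D3(BJ)/def2-SVP in the gas phase is 27.6 kcal/mol above the minimum at the reactant end of the path, with C11-C12 at 1.98 Å (bond order 0.61), O3-C5 at 2.37 Å (0.11). The path goes on beyond the point at 74% of that stretch: the energy there is still 17.2 kcal/mol above the minimum at the product end of the path. The calculation finds a reaction energy of 10.4 kcal/mol at B3LYP-D3(BJ)/def2-SVP in the gas phase, in electronic energy, between the minima at the two ends of the path.

How many stages does the path run in? The blind forecast that the path would run in one stage holds: along the path the bonds change in one stage.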